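Let us put the two structures on the board, `C/[C:2](=[N:7]/[N:3](C)[CH:4]=[O:9])C(=O)O` on the left and `C[N+:3]1=[N:7][C@@:2](C)(C(=O)O)[O:9][CH-:4]1` on the right. The forecaster thought at once of a ring closure in which the formyl oxygen O9 swings over to the hydrazone carbon C2. That much we can read off the drawing ourselves. C2-O9 forms, the ring that closes holds five atoms, namely C2, N7, N3, C4 and O9, and nothing is cut. In the product drawing N3 carries a formal positive charge and C4 a formal negative one, whereas the starting material carries no formal charges at all.

From here the forecaster reasoned about cost. It reasoned that separating charge in a neutral conjugated chain should be expensive, so the step should run strongly uphill. The acid group on C2 was thought to make that carbon somewhat more receptive to the incoming oxygen, but the forecaster argued that the same group should also stabilise the starting hydrazone. In the forecaster's mistaken view nothing in the molecule would spread out the negative charge growing on C4 (in fact the product's N3-N7 double bond delocalises it onto N7). A high barrier was therefore expected. The forecaster concluded that a step leading up to such a costly product should have a late transition state, and that the new carbon-oxygen bond should by then be close to its length in the ring.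

Now we turn to what the calculation gives, geometry first. On the way the path runs, the path has a single stage. At the saddle point we find C2-O9 at 1.79 Å at the transition state, and the closed ring shows C2-O9 at 1.50 Å at the product end of the path. Before we read how the electrons are shared, a word on convention: bond orders are Wiberg bond orders in the IAO basis and charges are IAO charges, at B3LYP-D3(BJ)/def2-SVP. The new contact has a C2-O9 bond order of 0.52 at the transition state, and C2-O9 has covered 61% of the way to its product bond order. Around the ring the calculation gives a C4-O9 bond order of 1.37, an N3-C4 bond order of 1.42 and a C2-N7 bond order of 1.30. The charges on the two atoms that meet are worth writing down as well. The carbon starts as C2 with a charge of 0.12 e at the reactant end of the path and the oxygen as O9 with a charge of -0.41 e. At the top we have C2 with a charge of 0.24 e at the transition state and O9 with a charge of -0.37 e.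

How high is the climb, then? The convention for our energies comes first: energies are given in electronic energy at ωB97M-V/def2-TZVP//B3LYP-D3(BJ)/def2-SVP in the gas phase, unless something else is named, and a barrier is counted from the minimum at the reactant end of the path. The calculation gives a reaction energy of 21.7 kcal/mol in electronic energy between the minima at the two ends of the path at ωB97M-V/def2-TZVP//B3LYP-D3(BJ)/def2-SVP in the gas phase. For the climb itself we can set three functionals side by side: on this one geometry the barrier in electronic energy above the minimum at the reactant end of the path in the gas phase comes to 30.2 kcal/mol at B3LYP-D3(BJ)/def2-SVP, 28.8 kcal/mol at M06-2X/def2-TZVP and 26.9 kcal/mol at ωB97M-V/def2-TZVP.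

That leaves us the three items on the board to tick through. On the position of the saddle point along the path: the blind forecast that the transition state would be late holds: this is a late transition state. On the length of the new bond: the blind forecast of 1.90 Å for C2-O9 at the transition state came out 0.11 Å too long, which counts as a hit. On the height of the climb: the blind forecast of 38.0 kcal/mol for the barrier in electronic energy above the minimum at the reactant end of the path at ωB97M-V/def2-TZVP//B3LYP-D3(BJ)/def2-SVP in the gas phase came out 11.1 kcal/mol too high.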